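Groups at the reacting atoms, read off the drawing. In `C[CH3:8]`, ethane, C8 carries a methyl group and three hydrogens, one of them H8. The partner `[H]/[N:1]=[CH:10]/[C:9](N)=[C:3]=[NH:5]` has an amino group on C9, which stands between C10 and C3; C10, N1 and N5 bear one hydrogen each, and C3 bears none, being double-bonded to both C9 and N5. N1 is an imine nitrogen, double-bonded to C10. The whole step as drawn: `C[CH3:8].[H]/[N:1]=[CH:10]/[C:9](N)=[C:3]=[NH:5]>>[H]/[N:5]=[C:3](\[C:9](N)=[CH:10]/[NH2:1])[CH2:8]C`.

The class of this step gathers steps that start from two molecules, drawn from a public data set and recomputed at one level, in each of which, as here, a carbon-carbon bond forms, a hydrogen-nitrogen bond forms, a carbon-hydrogen bond breaks, a carbon-carbon single bond becomes a double bond, a carbon-carbon double bond becomes a single bond and a carbon-nitrogen double bond becomes a single bond. The sorting looks at the changing bonds and at which of them share an atom, at nothing beyond in the molecules; the members hold up to 9 non-hydrogen atoms.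

Two molecules give one product, with nothing split off. C8-C3 forms, joining the ethane carbon C8 to C3, the carbon that bore no hydrogen. C8-H8 breaks and N1-H8 forms, in the same step. Along the chain of the partner, N1-C10 drops to a single bond, C9-C10 rises to a double bond and C9-C3 drops to a single bond. At the saddle point six of the seven named atoms form a ring: C8, C3, C9, C10, N1 and H8, with N5 outside it. New in the product: an ethyl group on C3, with C8 as its methylene carbon, and N1, now an amino nitrogen on C10, with two hydrogens.

In this class two molecules meet at the saddle point; its barriers here are measured from the separated molecules, at B3LYP-D3(BJ)/def2-SVP, on that level's own geometries and harmonic frequencies, each gas ideal at 1 atm, 298.15 K. A Gibbs free energy of activation adds to the electronic barrier the changes in zero-point energy, thermal enthalpy and, times minus the temperature, entropy. +8.1 kcal/mol: that is the correction of this step, whose barrier is 45.1 kcal/mol in electronic energy and 53.2 kcal/mol in free energy. At the saddle point the two partners travel and tumble as one body; the free motion that is lost shows in the entropy term, +10.6 kcal/mol by itself. Over 48 counted steps of the class: a median correction of +10.1 kcal/mol, +8.0 kcal/mol to +11.2 kcal/mol for four in five; this step's correction lies inside that range. To estimate a further step of this class, add 10.1 kcal/mol to its electronic barrier and expect to be within 2.1 kcal/mol, as for at least four in five counted steps. Here: 55.2 kcal/mol by the sum, 53.2 kcal/mol by the calculation: 2.0 kcal/mol apart, inside the margin.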